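`O=C1CC[N+:2](=[CH2:7])[N-:6]1.c1coc([C:3]#[CH:1])c1>>O=C1CC[N:2]2[CH2:7][C:3](c3ccco3)=[CH:1][N:6]12`

`O=C1CC[N+:2](=[CH2:7])[N-:6]1.Fc1c(F)c(F)c([C:3]#[CH:1])c(F)c1F>>O=C1CC[N:2]2[CH2:7][C:3](c3c(F)c(F)c(F)c(F)c3F)=[CH:1][N:6]12`

The two reactions shown share their class: either one, taken from left to right as drawn, is a 1,3-dipolar cycloaddition of an azomethine imine to an alkyne.

The two reactions differ at one place: the group on C3 is a 2-furyl ring in the 2-furyl member and a pentafluorophenyl ring in the pentafluorophenyl member. The left-hand side of each member holds two molecules. One is the same azomethine imine in both, a five-membered ring made up of a carbonyl carbon, two methylene carbons and the adjacent nitrogen atoms N2 and N6. N2 carries a formal positive charge and a double bond to the exocyclic methylene carbon C7, and N6 carries a formal negative charge. The other molecule is a terminal alkyne, with hydrogen on C1 and the varied group on C3. The right-hand side of each member is one uncharged molecule of two fused five-membered rings that share N2 and N6. The new ring runs N2, C7, C3, C1, N6. Two bonds form, C7-C3 and N6-C1. C7-N2 drops to a single bond, and C3-C1 drops to a double bond. On the left-hand side the varied group stands directly on C3, an atom of the triple bond. On the right-hand side it stands on that same atom, now a ring carbon joined to C7 and doubly bonded to C1. The 2-furyl ring is attached through the carbon next to its ring oxygen, the pentafluorophenyl ring through a carbon flanked by two fluorine-bearing carbons; the ring oxygen and the fluorine atoms stand further off.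

What is compared throughout is the electronic reaction energy in the gas phase; a reaction energy is, for both members, the difference between the separate, relaxed molecules of the two sides, left-hand side subtracted from right-hand side; at neither level is a structure relaxed again: reactants and products stand as optimised at B3LYP-D3(BJ)/def2-SVP; lower means more negative or less positive, and a lower member is named only where the two differ by more than 1.0 kcal/mol.

At B3LYP-D3(BJ)/def2-SVP the reaction energy of the 2-furyl member is -64.6 kcal/mol and that of the pentafluorophenyl member -64.4 kcal/mol; neither is named as the lower, since 0.2 kcal/mol is too close to call.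

Taken at B3LYP-D3(BJ)/def2-TZVP, the reaction energy is -55.4 kcal/mol in the 2-furyl member's case and -54.1 kcal/mol in the pentafluorophenyl member's: the 2-furyl member is lower in reaction energy by 1.3 kcal/mol.

The difference, the pentafluorophenyl member's reaction energy less the 2-furyl member's, is itself a reaction energy: that of a formal exchange, the pentafluorophenyl member's reaction run forwards and the 2-furyl member's run backwards.

The shifts from B3LYP-D3(BJ)/def2-SVP to B3LYP-D3(BJ)/def2-TZVP are +9.2 kcal/mol (the 2-furyl member) and +10.3 kcal/mol (the pentafluorophenyl member); the difference reads +0.2 kcal/mol at B3LYP-D3(BJ)/def2-SVP and +1.3 kcal/mol at B3LYP-D3(BJ)/def2-TZVP and so changes by 1.1 kcal/mol.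

In this class, where 263 pairs of 257 reactions are counted, the median sizes are 9.1 kcal/mol for the shift of a reaction energy and 0.4 kcal/mol for the change of a difference; in eight pairs out of ten the change stays at 0.8 kcal/mol or less; a lower member can be named at B3LYP-D3(BJ)/def2-SVP in 197 pairs: at B3LYP-D3(BJ)/def2-TZVP the same member is lower in 189, the other in none, and the call is too close in 8; this pair is one of the pairs counted for the class.

On a further pair from this class, the difference at B3LYP-D3(BJ)/def2-SVP is kept as the estimate at B3LYP-D3(BJ)/def2-TZVP, with 0.8 kcal/mol either way covering eight cases out of ten; the ranking is kept in 189 of 197 ranked pairs; for a single reaction energy the median shift is 9.1 kcal/mol: at least twice a difference's 0.4 kcal/mol; what is measured is the change of level, not the error of either level.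

This pair's own difference changes by 1.1 kcal/mol between the two settings, outside the rule's 0.8 kcal/mol; at B3LYP-D3(BJ)/def2-SVP no lower member can be named, while at B3LYP-D3(BJ)/def2-TZVP the 2-furyl member lies lower.

How often such an estimate holds was counted on some computed cases of the class; for further cases it may hold less often.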